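Which bonds have to be made and broken in `C[C:5](/[CH:3]=[CH:4]/c1ccc(C#N)cc1)=[N+:6]=[N-:2]>>C[C:5]1=[CH:3][C@H:4](c2ccc(C#N)cc2)[N:2]=[N:6]1`? Read the labels across the arrow. C4-N2 forms, and the drawing marks no bond as broken. C4-C3 and C5-N6 each drop to a single bond, and C3-C5 rises to a double bond. C4 is the alkene carbon that carries the benzene ring with its cyano group, and N2 is the terminal nitrogen of the diazo group. The product holds a five-membered ring, with the methyl group on one ring carbon and that benzene ring on another. As drawn, from left to right, this step is a 1,5-electrocyclisation of a vinyldiazo compound to a 3H-pyrazole.

That much the structures settle. What they leave open has to be asked one item at a time. How high is the climb to the saddle point? Which kind of energy is meant, and from which point is it counted? Does the figure stay put when the level of theory changes, and when the surroundings change? Where does the path end?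

A height needs its terms fixed. The setting, unless another is named: electronic energy, ωB97M-V/def2-TZVP//B3LYP-D3(BJ)/def2-SVP, the gas phase, with a barrier measured from the minimum at the reactant end of the path. On those terms, the calculation finds a 22.7 kcal/mol barrier above the minimum at the reactant end of the path, in electronic energy at ωB97M-V/def2-TZVP//B3LYP-D3(BJ)/def2-SVP in the gas phase.

One figure from one level leaves the next question standing: what do other levels give on the very same structures? The geometries stay as they are for this comparison, and the energy alone is evaluated anew. In the calculation, on the geometries optimised at B3LYP-D3(BJ)/def2-SVP, the saddle point's and those of the minima on both sides, the barrier in electronic energy above the minimum at the reactant end of the path in the gas phase comes to 22.3 kcal/mol at B3LYP-D3(BJ)/def2-SVP, 21.3 kcal/mol at B3LYP/6-31G(d), 25.8 kcal/mol at M06-2X/def2-TZVP, 24.2 kcal/mol at ωB97X-D/def2-TZVP and 22.7 kcal/mol at ωB97M-V/def2-TZVP. How far do two of these entries stand from the level that produced the geometries? Going from B3LYP-D3(BJ)/def2-SVP to M06-2X/def2-TZVP//B3LYP-D3(BJ)/def2-SVP, in electronic energy in the gas phase, raises the barrier, counted from the minimum at the reactant end of the path, by 3.5 kcal/mol. For the other entry, going from B3LYP-D3(BJ)/def2-SVP to ωB97X-D/def2-TZVP//B3LYP-D3(BJ)/def2-SVP, in electronic energy in the gas phase, raises the barrier, counted from the minimum at the reactant end of the path, by 1.9 kcal/mol.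

That leaves the surroundings. What happens to the height once a continuum replaces empty space? Two solvents were tried, each under two models. Take the first solvent. At B3LYP-D3(BJ)/def2-SVP, in electronic energy, a conductor-like polarizable continuum model of acetonitrile in place of the gas phase moves the barrier, counted from the minimum at the reactant end of the path, by 0.0 kcal/mol: the two values count as about the same. With its second model, at B3LYP-D3(BJ)/def2-SVP, in electronic energy, the SMD (solvation model based on density) continuum model of acetonitrile in place of the gas phase moves the barrier, counted from the minimum at the reactant end of the path, by 0.3 kcal/mol: the two values count as about the same. Now the other solvent. At B3LYP-D3(BJ)/def2-SVP, in electronic energy, a conductor-like polarizable continuum model of toluene in place of the gas phase moves the barrier, counted from the minimum at the reactant end of the path, by 0.0 kcal/mol: the two values count as about the same. With its second model, at B3LYP-D3(BJ)/def2-SVP, in electronic energy, the SMD (solvation model based on density) continuum model of toluene in place of the gas phase moves the barrier, counted from the minimum at the reactant end of the path, by 0.1 kcal/mol: the two values count as about the same.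

Last comes the question of where the step leads. The path shows a -1.4 kcal/mol reaction energy between the minima at the two ends of the path, in electronic energy at B3LYP-D3(BJ)/def2-SVP in the gas phase. The step shows a -12.2 kcal/mol reaction energy between the minima at the two ends of the path, in electronic energy at ωB97M-V/def2-TZVP//B3LYP-D3(BJ)/def2-SVP in the gas phase.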